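`C[C:4]#[CH:5].C[S:2][OH:7]>>C/[CH:4]=[CH:5]/[S@:2](C)=[O:7]`

`C[C:4]#[CH:5].C1CCC([S:2][OH:7])C1>>C/[CH:4]=[CH:5]/[S@:2](C1CCCC1)=[O:7]`

Taken from left to right as drawn, each of the two reactions is a syn addition of a sulfenic acid to an alkyne over five centres, giving the vinyl sulfoxide.

The single change between the two reactions is the group on S2: a methyl group in the methyl member, a cyclopentyl group in the cyclopentyl member. The cyclopentyl group is a saturated five-membered carbon ring, joined through one of its ring carbons. Each left-hand side holds two separate molecules: the alkyne, with C5 at its terminal end and C4 next to it across the triple bond, and the sulfenic acid, in which S2 carries O7 and O7 carries H7. Each right-hand side holds one molecule, the vinyl sulfoxide. In both reactions, two bonds stand on the right-hand side that the left-hand side lacks: C4-H7 and C5-S2. The bond O7-H7 is gone. The bond C4-C5 is drawn triple on the left and double on the right, and the sulfur-oxygen bond is drawn single on the left and double on the right. On each side, the varied group stands directly on S2, an atom whose bonds change, and it is bonded to no other labelled atom.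

Only the medium changes; the reaction energies stay electronic and at B3LYP-D3(BJ)/def2-SVP; the same structures, those optimised in the gas phase, are used in both media; right-hand side less left-hand side, taken between the separate, relaxed molecules of the two sides: that is either member's reaction energy; lower means more negative or less positive, and a lower member is named only where the two differ by more than 1.0 kcal/mol.

In the gas phase, -24.7 kcal/mol is computed as the reaction energy of the methyl member, -27.7 kcal/mol as that of the cyclopentyl member: the cyclopentyl member is lower in reaction energy by 3.0 kcal/mol.

For the reaction energy in a conductor-like polarizable continuum model of acetonitrile the calculation returns -24.1 kcal/mol for the methyl member and -26.5 kcal/mol for the cyclopentyl member: a difference of 2.4 kcal/mol, and the cyclopentyl member lies lower.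

Run the cyclopentyl member's reaction forwards and the methyl member's backwards, on paper: the energy of that exchange is the cyclopentyl member's reaction energy less the methyl member's.

As the medium changes, the methyl member's reaction energy shifts by +0.6 kcal/mol, the cyclopentyl member's by +1.2 kcal/mol; that takes the difference from -3.0 kcal/mol to -2.4 kcal/mol: a change of 0.6 kcal/mol.

For this class the count runs over 279 pairs, which draw on 200 reactions: 0.5 kcal/mol is the median size of a difference's change, 0.9 kcal/mol that of a reaction energy's shift; in eight pairs out of ten the change is 1.0 kcal/mol or less; a lower member is named in the gas phase in 191 pairs; in the conductor-like model of acetonitrile that member stays lower in 176, gives way in none, and the call is too close in 15; this pair was itself counted for the class.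

For one more pair from the class, no correction is applied: the difference in the gas phase is taken over in the conductor-like model of acetonitrile, and eight times out of ten that misses by 1.0 kcal/mol or less; the ranking is kept in 176 of 191 ranked pairs; single reaction energies are shifted more, but less than twice as much: 0.9 kcal/mol against 0.5 kcal/mol in the median; the counts compare one setting with the other and give no verdict on the continuum model.

Held against that rule, this pair's difference changes by 0.6 kcal/mol, within the rule's 1.0 kcal/mol; the ranking is the same both times: the cyclopentyl member lies lower in the gas phase and in the conductor-like model of acetonitrile.

How often such an estimate holds was counted on some computed cases of the class; for further cases it may hold less often.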